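What does it cost to close this ring? The step as drawn is `C/[N:7]=[C:6](\C1CC1)[N-:1][N+:8]#[C:3]c1ccc(Br)cc1>>C[n:7]1[c:6](C2CC2)[n:1][n:8][c:3]1-c1ccc(Br)cc1`. The step drawn here, read from left to right, is a ring closure of an N-imidoyl nitrile imine to a 4H-1,2,4-triazole.

The open chain carries a formal negative charge on N1 and a formal positive charge on N8. N8 is triply bonded to C3, and C3 bears the bromophenyl ring. On the other side, N1 is bonded to C6, which bears the cyclopropyl group and is doubly bonded to N7, the nitrogen with the methyl group. The product holds a five-membered ring and no formal charges. Its ring atoms run N7, C6, N1, N8, C3.

One bond forms as drawn, C3-N7, and no bond breaks outright. The rest is a reshuffling among the bonds of the chain: C6-N7 drops to a single bond, N1-C6 rises to a double bond, and C3-N8 goes from triple to double in the drawing. The methyl group stands on the closing nitrogen, and the bromophenyl ring on the closing carbon.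

This leaves three open questions. How far apart are C3 and N7 at the transition state? How much of the reshuffling has taken place there? And does charge pass between the two closing atoms?

The optimised structure has C3-N7 at 2.50 Å at the transition state, set beside C3-N7 at 1.38 Å at the product end of the path. For the bonding, bond orders are Wiberg bond orders in the IAO basis and charges are IAO charges, at B3LYP-D3(BJ)/def2-SVP. The closing bond shows a C3-N7 bond order of 0.17 at the transition state, and C3-N7 has made 11% of its change in bond order. The other three bonds stand as follows: the calculation has an N1-C6 bond order of 1.11, a C3-N8 bond order of 2.19 and a C6-N7 bond order of 1.72. The transition state is early.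

On the charges, the calculation starts from C3 with a charge of 0.08 e at the reactant end of the path and N7 with a charge of -0.36 e. Next come C3 with a charge of 0.13 e at the transition state and N7 with a charge of -0.34 e.

That leaves the opening question of cost. Unless something else is named, an energy here is a free energy (low modes after Grimme, 1 atm) at ωB97M-V/def2-TZVP on geometries from B3LYP-D3(BJ)/def2-SVP in the gas phase and a barrier is counted from the reactant at its lowest located minimum. For this ring closure the calculation finds a barrier that comes to 4.4 kcal/mol in free energy (low modes after Grimme, 1 atm) above the reactant at its lowest located minimum at ωB97M-V/def2-TZVP//B3LYP-D3(BJ)/def2-SVP in the gas phase. The same calculation closes the step with a reaction energy that comes to -59.5 kcal/mol in free energy (low modes after Grimme, 1 atm) between the reactant and the product, each at its lowest located minimum at ωB97M-V/def2-TZVP//B3LYP-D3(BJ)/def2-SVP in the gas phase.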